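`CCO[C:6]1=[CH:5][CH:2]=[CH:8][C@:7]1(C)[CH:1]=O`

The reactant is built on a five-membered carbon ring. Its saturated ring carbon C7 carries a methyl group and the formyl group, whose carbon is C1. One neighbour of C7 is C6, which bears the ethoxy group and is double-bonded to C5. The other neighbour is C8, which bears a hydrogen and is double-bonded to C2.

Drawn in full, the step is `CCO[C:6]1=[CH:5][CH:2]=[CH:8][C@:7]1(C)[CH:1]=O>>CCO[C:6]1=[C:7](C)[C@@H:8]([CH:1]=O)[CH:2]=[CH:5]1`. As drawn, from left to right, this step is a [1,5]-sigmatropic shift of an acyl group around a cyclopentadiene ring. As drawn, the new bond C1-C8 forms and C1-C7 breaks, while C7-C6 rises to a double bond and C8-C2 drops to a single bond. Likewise C2-C5 rises to a double bond and C5-C6 drops to a single bond. In the drawn product C8 carries the formyl group and a hydrogen, and C7 keeps the methyl group.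

The forecaster pictured the formyl carbon sliding over the edge of the ring with partial bonds to C7 and C8 at once. The forecaster concluded that no intermediate could form. The forecaster argued that a formyl carbon would migrate more easily than a methyl group because its low-lying empty orbital would accept density from the ring throughout the bridging. The forecaster reasoned that neither bond change would lead, since the formyl carbon should sit roughly equidistant from C7 and C8 in one bridged geometry. It reasoned that the transition state would lie near the middle of the path, and that the reaction would run in one continuous stage.

Unless the sentence names something else, read every energy as electronic energy at B3LYP-D3(BJ)/def2-SVP in the gas phase and every barrier as measured from the minimum at the reactant end of the path. By bond order is meant the Wiberg bond order in the IAO basis, by charge the IAO charge. The atom to watch is C1, and the two distances to watch run from it to C7 and C8. At 1% of the stretch of the path in which the bonds change, the electronic energy at B3LYP-D3(BJ)/def2-SVP in the gas phase is 2.8 kcal/mol above the minimum at the reactant end of the path, with C1-C8 at 2.24 Å (bond order 0.10), C1-C7 at 1.56 Å (0.87).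

Where does the transition state lie? The transition state lies at 45% of the stretch of the path in which the bonds change. The blind forecast that the transition state would be central holds: judged by how far the bond changes have come at the transition state, 51% on average (under 40% early, over 60% late), the transition state is central; the per cent of the stretch says where it lies on the way, which is another measure.

And do the two bonds at C1 change together or one after the other? The blind forecast that the two bonds would change together along the path holds: along the path C1-C8 and C1-C7 change together. C1-C8 has made half of its change by 44% of the stretch of the path in which the bonds change; C1-C7 has made half of its change by 45% of that stretch. As for the shape of the path, the blind forecast that the path would run in one stage holds: along the path the bonds change in one stage.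

Now the height of the climb. The climb comes out as a barrier of 16.7 kcal/mol at ωB97M-V/def2-TZVP//B3LYP-D3(BJ)/def2-SVP in the gas phase, in electronic energy, above the minimum at the reactant end of the path. Beside it stands a barrier of 15.3 kcal/mol at B3LYP-D3(BJ)/def2-SVP in the gas phase, in electronic energy, above the minimum at the reactant end of the path. The blind forecast of 23.0 kcal/mol for the barrier in electronic energy above the minimum at the reactant end of the path at B3LYP-D3(BJ)/def2-SVP in the gas phase was 7.7 kcal/mol too high.

Look again at C1 and its two ring neighbours C7 and C8. At 99% of the stretch of the path in which the bonds change, the electronic energy at B3LYP-D3(BJ)/def2-SVP in the gas phase is 3.3 kcal/mol above the minimum at the reactant end of the path, with C1-C8 at 1.55 Å (bond order 0.89), C1-C7 at 2.26 Å (0.10). The path goes on beyond the point at 99% of that stretch: the energy there is still 2.0 kcal/mol above the minimum at the product end of the path. The calculation gives a reaction energy of 1.3 kcal/mol at B3LYP-D3(BJ)/def2-SVP in the gas phase, in electronic energy, between the minima at the two ends of the path.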